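Start with what sits around the reacting atoms. In the diazo compound `CC(=O)[CH:8]=[N+:2]=[N-:4]`, C8 carries one hydrogen and an acetyl group, and it is joined through N2 to the terminal nitrogen N4. As drawn, N2 bears the positive formal charge and N4 the negative one. In the alkene `C[C:1](C)=[CH2:3]`, C1 carries two methyl groups, while C3 is a plain methylene end.

The product `CC(=O)[C@H:8]1[N:2]=[N:4][CH2:3][C:1]1(C)C` shows what has to happen. C8-C1 forms and N4-C3 forms, so a ring closes. C8-N2 drops to a single bond, and C1-C3 drops to a single bond as well. The carbon with the acetyl group ends up beside the carbon with the two methyl groups, and the methylene end is attached to nitrogen. At the saddle point the reacting atoms form a ring of five atoms, and the carbonyl of the acetyl group is s-trans to the C8-N2 bond.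

The saddle point and the minima on both sides were optimised at B3LYP-D3(BJ)/def2-SVP in the gas phase; every other level named below is a single point on those geometries. A chemist who finds a barrier quoted for this step has two questions. How high is the climb at the level of the geometries? What do the other levels give for it, and for the energy of the reaction?

A word on conventions comes in front of the numbers: energies are given in electronic energy at B3LYP-D3(BJ)/def2-SVP in the gas phase, unless something else is named, and a barrier is counted from the separated molecules. For the climb itself, the barrier in electronic energy above the separated molecules in the gas phase, always with the saddle point and the minima on both sides as optimised at B3LYP-D3(BJ)/def2-SVP, comes to 17.6 kcal/mol at B3LYP-D3(BJ)/def2-SVP, 16.1 kcal/mol at B3LYP-D3(BJ)/6-31G(d) and 19.3 kcal/mol at M06-2X/6-31G(d).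

Next the energy of the reaction, taken in that order of levels. At the level of the geometries the calculation finds a reaction energy of -23.8 kcal/mol in electronic energy between the separate, relaxed molecules of the two sides at B3LYP-D3(BJ)/def2-SVP in the gas phase. The second level in the series has a reaction energy of -26.5 kcal/mol in electronic energy between the separate, relaxed molecules of the two sides at B3LYP-D3(BJ)/6-31G(d)//B3LYP-D3(BJ)/def2-SVP in the gas phase. The third has a reaction energy of -33.3 kcal/mol in electronic energy between the separate, relaxed molecules of the two sides at M06-2X/6-31G(d)//B3LYP-D3(BJ)/def2-SVP in the gas phase.

What remains is how each single-point barrier stands against the reference. For one, set against B3LYP-D3(BJ)/def2-SVP, B3LYP-D3(BJ)/6-31G(d)//B3LYP-D3(BJ)/def2-SVP lowers the barrier, counted from the separated molecules, by 1.5 kcal/mol, both in electronic energy in the gas phase. For the other, set against B3LYP-D3(BJ)/def2-SVP, M06-2X/6-31G(d)//B3LYP-D3(BJ)/def2-SVP raises the barrier, counted from the separated molecules, by 1.6 kcal/mol, both in electronic energy in the gas phase.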